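`Br[C:6]#[N+:3][O-:7].O=C(c1ccco1)[CH:5]=[CH2:4]`

Both reactions share one partner, `[CH2:4]=[CH:5]C(=O)c1ccco1`, and its reacting carbons are C4 and C5. C4 is the terminal methylene end. C5 carries the carbonyl group, with the furan ring behind it. The other partner keeps the same chain in both reactions: C6, N3, O7. Two new bonds have to appear. C6-C5 forms. O7-C4 forms. A five-membered ring closes, C6-N3 drops to a double bond, and C5-C4 drops to a single bond.

Now the one difference. The bromo member starts from `[O-:7][N+:3]#[C:6]Br`, the hydrogen member from `[CH:6]#[N+:3][O-:7]`. The varied group stands on C6 itself. C6 gains a bond in this step. The change sits right on a reacting atom.

I put my questions down. How high is the barrier in each member? How do the two new bonds stand against each other at the transition state? Where does each reaction end?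

I need a common footing for the energies: barriers are counted from the separated molecules; unless something else is named they are given in electronic energy, in the gas phase, at ωB97M-V/def2-TZVP//B3LYP-D3(BJ)/def2-SVP. The barrier comes next. Going from the hydrogen member to the bromo member lowers the barrier in electronic energy above the separated molecules at ωB97M-V/def2-TZVP//B3LYP-D3(BJ)/def2-SVP in the gas phase by 4.4 kcal/mol, from 12.1 kcal/mol to 7.7 kcal/mol.

Now each transition state. The bond orders are of Wiberg's kind, in the IAO basis and the charges are IAO charges, at B3LYP-D3(BJ)/def2-SVP. The group sits on C6. I start from C6-C5 and then take O7-C4. How do they stand in the bromo member? O7-C4 and C6-C5 are about equally far along at the transition state of the bromo member. And in the hydrogen member? C6-C5 and O7-C4 are about equally far along at the transition state of the hydrogen member. I place both on the path. In the calculation, the transition state is early in both members.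

Next come the charges on C6, O7, C5 and C4, and the evenness of the bond changes. The two members are about the same in the mean share of their change in bond order that the two forming bonds have made, the charge on C6, the charge on O7, the charge on C5, the charge on C4 and the synchronicity, all at the transition state.

That leaves the end of the step. The two products differ in the group on C6 alone. The reaction energy in electronic energy between the separate, relaxed molecules of the two sides at ωB97M-V/def2-TZVP//B3LYP-D3(BJ)/def2-SVP in the gas phase for the hydrogen member, -46.7 kcal/mol, is higher than that for the bromo member, -54.8 kcal/mol.

I return to the barriers, and the barrier in electronic energy above the separated molecules at B3LYP-D3(BJ)/def2-SVP in the gas phase for the hydrogen member, 8.3 kcal/mol, is higher than that for the bromo member, 3.1 kcal/mol.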